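Study notes on one step, reading the groups off the drawing. The alkyne `c1coc([C:9]#[CH:7])n1` has an oxazole ring on C9, joined through the ring carbon that lies between the ring oxygen and the ring nitrogen, while C7 is the terminal carbon with one hydrogen of its own. Its partner `C[S:2][OH:8]` is a sulfenic acid, with a methyl group on S2 and H8 on O8. The product side is a single molecule, `C[S@:2]([C:9](c1ncco1)=[CH2:7])=[O:8]`. As drawn, from left to right, this step is a syn addition of a sulfenic acid to an alkyne over five centres, giving the vinyl sulfoxide.

Two bonds are new on the product side, C7-H8 and C9-S2, and O8-H8 is gone. C7-C9 is drawn triple on the left and double on the right. Of the two alkyne carbons, the ring-bearing one takes sulfur and the terminal one takes hydrogen. C9 ends up an alkene carbon holding the oxazole ring and S2 at once, and C7 becomes a methylene end, with the former H8 beside its original hydrogen. O8 has lost its hydrogen and is drawn doubly bonded to S2, where the left side has a single sulfur-oxygen bond. S2 now carries its methyl group, O8 and C9, and the product is drawn with a defined configuration at this sulfur.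

Throughout this class two molecules become one; both reaction energies are taken between the separate, relaxed molecules of the two sides, the reactant side's energy being taken off the product side's; the level is B3LYP-D3(BJ)/def2-SVP in the gas phase, for geometries and harmonic frequencies too; each species counts as an ideal gas at 1 atm, 298.15 K. In electronic energy the reaction energy is -32.2 kcal/mol, in free energy -16.7 kcal/mol: this step's correction comes to +15.5 kcal/mol. +13.4 kcal/mol is the entropy term by itself: two freely moving molecules have become one, which trades translation and rotation for vibration; zero-point energy and thermal enthalpy make up the other +2.1 kcal/mol of the correction. Whatever the class, over 22,021 computed steps in which two molecules become one, the largest with 28 non-hydrogen atoms, the correction has a median of +18.1 kcal/mol, and four in five lie between +16.1 kcal/mol and +19.7 kcal/mol; for a similar step of a class not counted here: add 18.1 kcal/mol to its electronic reaction energy; margin 2.0 kcal/mol. The margin is too narrow for some kinds of joining, though, whose correction is only about 15 kcal/mol. Among 289 counted steps of this class the median correction is +15.2 kcal/mol; +14.0 kcal/mol to +16.5 kcal/mol holds four in five; this step lies inside that range. To estimate the reaction energy in free energy of a further step of this class, add 15.2 kcal/mol to its electronic reaction energy and allow 1.3 kcal/mol, that range's farthest reach from its median; the margins told here describe the correction's spread, not the reaction energy's accuracy. On this step, by the count of molecules alone, -32.2 kcal/mol plus 18.1 kcal/mol gives -14.1 kcal/mol, 2.6 kcal/mol from the computed -16.7 kcal/mol: outside the count's margin of 2.0 kcal/mol. With the class's median instead, -32.2 kcal/mol plus 15.2 kcal/mol makes -17.0 kcal/mol, 0.3 kcal/mol away from the computed -16.7 kcal/mol, inside the class's margin of 1.3 kcal/mol; here the class's rule comes nearer.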